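Groups at the reacting atoms, read off `CC[C:3]#[N+:5][S-:6].CS[CH:2]=[CH2:9]>>CC[C:3]1=[N:5][S:6][C@H:2](SC)[CH2:9]1`: an ethyl group on C3, a methylthio group on C2, two hydrogens on C9. The step drawn here, read from left to right, is a 1,3-dipolar cycloaddition of a nitrile sulfide to an alkene. In `CC[C:3]#[N+:5][S-:6]` the chain runs C3, N5, S6, with a triple bond C3-N5, the formal plus charge on N5 and the formal minus charge on S6. In `[CH2:9]=[CH:2]SC` the double bond is C9-C2, and C9 is its methylene end. The product `CC[C:3]1=[N:5][S:6][C@H:2](SC)[CH2:9]1` is one five-membered ring with no formal charges. C3-C9 forms, a new bond between the nitrile carbon and the methylene end. S6-C2 forms as well, joining the sulfur end of the chain to the carbon that holds the methylthio group. C9-C2 drops to a single bond. C3-N5 stands as a double bond in the ring. C2 is a stereocentre in the product, drawn as one configuration. By reaction energy is meant the difference between the separate, relaxed molecules of the two sides; the comparison is of electronic energies in the gas phase; one set of geometries, optimised at B3LYP-D3(BJ)/def2-SVP, serves both levels. At B3LYP-D3(BJ)/def2-SVP this step's reaction energy is -46.3 kcal/mol; at B3LYP-D3(BJ)/def2-TZVP it is -42.3 kcal/mol; the shift is +4.0 kcal/mol. For this class (792 counted steps), the median shift is +3.6 kcal/mol, with eight of ten between +2.7 kcal/mol and +4.7 kcal/mol; among those counted, this step lies inside that span. For a further step in this class, its reaction energy at B3LYP-D3(BJ)/def2-SVP plus 3.6 kcal/mol stands for the one at B3LYP-D3(BJ)/def2-TZVP, allowing 1.1 kcal/mol (how far the span above reaches from its median); it is the shift's spread that the margin measures: how near either level comes to the true value is another matter. Applied to this step, the rule turns -46.3 kcal/mol into -42.7 kcal/mol (plus 3.6 kcal/mol), against -42.3 kcal/mol at B3LYP-D3(BJ)/def2-TZVP; the difference, 0.4 kcal/mol, is inside the margin. With the geometries unchanged, a better level, ωB97M-V/def2-TZVP, gives this step a reaction energy of -52.1 kcal/mol.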